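`CS[C:6](=[S:8])[O:2][CH2:4][CH2:9]F`

Start with the bonds that have to be made and broken, and read them off H9, S8, C9, C4 and O2 in this reaction: `CS[C:6](=[S:8])[O:2][CH2:4][CH2:9]F>>CS[C:6]([SH:8])=[O:2].F[CH:9]=[CH2:4]`. The step drawn here, read from left to right, is a Chugaev elimination.

On the left you have one molecule, a xanthate ester; on the right you have two. What does C6 carry in the reactant? Three neighbours: a methylthio group, S8 by a double bond, and O2 by a single bond. O2 is bonded to C4, a methylene carbon with two hydrogens. C4 is bonded to C9, which bears fluorine and two hydrogens, H9 and one other.

Now the bonds. Which ones break? Two of them: H9-C9 breaks, and C4-O2 breaks. Which one forms? H9-S8 forms, on the sulfur that is doubly bonded to C6 in the reactant. Three further bonds change their order. C9-C4 rises to a double bond. O2-C6 rises to a double bond. C6-S8 drops to a single bond.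

And the other groups on these atoms? The fluorine remains on C9, and the methylthio group remains on C6. You will find no bond to either of them on the list of changes.

What do the reacting atoms form at the saddle point? H9, S8, C6, O2, C4 and C9 form a ring of six atoms there.

What comes out? One product is fluoroethene, with its new double bond between C9 and C4; C9 now bears fluorine and one hydrogen. The other is a thiol: C6 now bears the carbonyl oxygen O2, the methylthio group and S8, which carries the former H9.

Counted from the reactant at its lowest located minimum; in this class one molecule passes through the saddle point; all at B3LYP-D3(BJ)/def2-SVP, geometries and harmonic frequencies too, as an ideal gas at 298.15 K and 1 atm. The Gibbs free energy of activation is the electronic barrier plus the changes in zero-point energy and thermal enthalpy, plus the entropy term, which is minus the temperature times the change in entropy. This reaction's barrier: 44.0 kcal/mol in electronic energy, 38.5 kcal/mol in free energy; the correction is -5.5 kcal/mol. By itself the entropy term is -0.4 kcal/mol: on one molecule's way to the saddle point, translation and nearly all rotation stay as they were. 109 reactions counted for the class: a median correction of -4.8 kcal/mol, four in five between -5.9 kcal/mol and -3.2 kcal/mol; here it lies inside that range. Among these reactions a correction of -4.8 kcal/mol brought the electronic barrier to the one in free energy, within a margin of 1.6 kcal/mol, in at least four cases in five. Here: 44.0 kcal/mol less 4.8 kcal/mol leaves 39.2 kcal/mol, against 38.5 kcal/mol computed: 0.7 kcal/mol apart, inside the margin.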